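`O=C(C(F)(F)F)[C@@H:1]1O[CH2:7][CH:9]=[CH:2]1`

The bonds at stake are H1-H7, H1-C1 and C7-H7, and all three can be read off this drawing: `O=C(C(F)(F)F)[C@@H:1]1O[CH2:7][CH:9]=[CH:2]1>>O=C(C(F)(F)F)[c:1]1o[cH:7][cH:9][cH:2]1.[H][H]`. The step drawn here, read from left to right, is a loss of dihydrogen from a five-membered ring (a 1,4-elimination across the ring).

On the left stands a dihydrofuran carrying a trifluoroacetyl group. Its ring has five atoms: C1, the ring oxygen, C7, C9 and C2, closed by the bond from C2 back to C1. On the right stand two molecules, the furan ketone `O=C(c1ccco1)C(F)(F)F` and dihydrogen `[H][H]`.

Start with the hydrogens. H1 is on C1 and H7 is on C7, and these two atoms have to meet. H1-H7 forms, the only new bond in the step. H1-C1 breaks and C7-H7 breaks, two bonds lost for the one made.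

The ring bonds then have to be rewritten. In the reactant the double bond is C2-C9, between the two ring carbons that have no bond to the ring oxygen. In the furan, drawn with alternating bonds, the double bonds stand elsewhere: C1-C2 rises to a double bond, C9-C7 rises to a double bond, and C2-C9 drops to a single bond. The ring stays closed, with the same five atoms.

Now for what the reacting atoms carry. Beside H1, C1 has three neighbours: the ring oxygen, C2 and the carbonyl carbon of the trifluoroacetyl group. That carbonyl carbon holds a doubly bonded oxygen and the trifluoromethyl group, and its connections are the same on both sides of the arrow. C1 is drawn as a stereocentre in the reactant; the furan has none. C7 is a ring methylene: beside H7 it carries a second hydrogen, which stays on C7 in the product, and it is bonded to the ring oxygen and to C9. So both carbons that give up a hydrogen are bonded to the ring oxygen, and the acyl group is on only one of them: C1 has that substituent, while C7 has nothing beyond its hydrogens and its ring neighbours. C2 and C9 each carry one hydrogen, and each keeps it. C2 is the alkene carbon next to C1, C9 the one next to C7. No atom in any of the structures carries a formal charge.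

At B3LYP-D3(BJ)/def2-SVP in the gas phase: electronic energies, counted from the minimum at the reactant end of the path; a bond's progress is the share made of its change in Wiberg bond order between the path's two ends. This step's barrier is 50.4 kcal/mol and its reaction energy +6.4 kcal/mol. The saddle point in numbers: H1-H7 1.07 Å (bond order 0.40), H1-C1 1.51 Å (bond order 0.45) and C7-H7 1.46 Å (bond order 0.49). On the mean the three forming and breaking bonds have come 46% of their way at the saddle point; the 128 steps of its class computed alike show a median of 47%, eight of ten between 45% and 55%: this step lies at the lower edge of that span, within a point of its end. Of these steps the half with a reaction energy of +10.1 kcal/mol or under has its saddle points at a median of 45%, the other half at 48%: in this class the bonds have come less far at the saddle points of the less uphill steps; this step is of the less uphill half. From class to class: of the 87 classes computed alike, the third whose median reaction energies are the most downhill (-107.9 kcal/mol to -31.5 kcal/mol) has its classes' saddle points at a median of 27%, the middle third 39%, the third at the uphill end (-9.5 kcal/mol to +39.7 kcal/mol) 51%; this step's class, at +10.1 kcal/mol, is of the last third; for related steps textbooks know this direction, the more downhill the earlier the saddle point, as the Hammond postulate. Eight of ten or more of the steps of this step's class keep within 8 points of its median; allow for as much on a next step of the class; less far the less uphill that next step is.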